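Trust nothing yet but the drawing. The step as drawn is `CC1(C)CC(=O)[N-:3]/[N+:9]1=[CH:1]\C.[CH2:6]=[O:8]>>CC1(C)CC(=O)[N:3]2[N:9]1[C@H:1](C)[O:8][CH2:6]2`. The left-hand ring has five atoms, among them a carbonyl carbon, a methylene carbon and a carbon with two methyl groups. N9 sits in that ring next to the carbon with the two methyl groups and bears a formal positive charge. N3 sits next to the carbonyl carbon and bears a formal negative charge, and the two nitrogens are bonded to each other. Outside the ring, C1 is doubly bonded to N9 and carries a methyl group and one hydrogen. In the partner, C6 carries two hydrogens and is doubly bonded to O8.

On the right, C1-O8 forms and N3-C6 forms. Read round the new ring: N3, N9, C1, O8, C6, and back to N3. C1-N9 drops to a single bond, and O8-C6 drops to a single bond. The formal charges are gone, and the two rings share N3 and N9. As drawn, from left to right, this step is a 1,3-dipolar cycloaddition of an azomethine imine to a carbonyl group.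

The drawing is silent on energy, on distances and on where the transition state lies along the path, and a drawing proves nothing about any of them. Numbers have to come from the calculation, so its terms need stating. Energies are given in electronic energy at B3LYP-D3(BJ)/def2-SVP in the gas phase and a barrier is counted from the complex of the two partners, unless something else is named. Here by bond order is meant the Wiberg bond order in the IAO basis.

What are the lengths of C1-O8 and N3-C6 on the way up? In the calculation, 23% of the way along the stretch of the path in which the bonds change, the electronic energy at B3LYP-D3(BJ)/def2-SVP in the gas phase lies 5.3 kcal/mol above the complex of the two partners; C1-O8 measures 2.42 Å (bond order 0.08), N3-C6 measures 2.16 Å (0.25).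

Where does the transition state lie? The transition state is reached at 53% of the stretch of the path in which the bonds change. How high does it stand? The calculation gives a barrier of 11.2 kcal/mol above the complex of the two partners, in electronic energy at B3LYP-D3(BJ)/def2-SVP in the gas phase. Beside that number stands a barrier of 10.4 kcal/mol above the complex of the two partners, in electronic energy at ωB97M-V/def2-TZVP//B3LYP-D3(BJ)/def2-SVP in the gas phase. How far have the bond changes come there? Judged by how far the bond changes have come at the transition state, 41% on average (under 40% early, over 60% late), the transition state is central; the per cent of the stretch says where it lies on the way, which is another measure. In the computed path, along the path the bonds change in one stage.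

Past the transition state, what has become of C1-O8 and N3-C6? 76% of the way along the stretch of the path in which the bonds change, the electronic energy at B3LYP-D3(BJ)/def2-SVP in the gas phase lies 4.3 kcal/mol above the complex of the two partners; C1-O8 measures 1.81 Å (bond order 0.60), N3-C6 measures 1.62 Å (0.80). Note that at 76% of that stretch the path is not yet at its end: the energy there lies 19.8 kcal/mol above the minimum at the product end of the path. The calculation has a reaction energy of -15.5 kcal/mol between the minima at the two ends of the path, in electronic energy at B3LYP-D3(BJ)/def2-SVP in the gas phase.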